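`CC(C)(C)[C@@H:3]1[CH:8]=[CH:9][CH2:5][N:7]=[N:4]1>>CC(C)(C)/[CH:3]=[CH:8]\[CH:9]=[CH2:5].[N:7]#[N:4]`

`C[C@H:3]1[CH:8]=[CH:9][CH2:5][N:7]=[N:4]1>>C/[CH:3]=[CH:8]\[CH:9]=[CH2:5].[N:7]#[N:4]`

One class holds both reactions shown: taken from left to right as drawn, either one is a retro-Diels-Alder loss of dinitrogen from a 3,6-dihydropyridazine to a diene.

The single change between the two structures is the group on C3: the tert-butyl member carries a tert-butyl group there, and the methyl member carries a methyl group. The left-hand side of each reaction holds one molecule, a six-membered ring that runs through C3, C8, C9, C5, N7 and N4. The right-hand side holds two molecules: dinitrogen, made up of N7 and N4, and an open-chain diene with the carbon sequence C3, C8, C9, C5. For both members, the ring bonds C3-N4 and C5-N7 are gone on the right-hand side, which separates the two nitrogen atoms from the carbon chain. C3-C8 and C9-C5 are single bonds on the left-hand side and double bonds on the right-hand side. C8-C9 is double on the left-hand side and single on the right-hand side. N7-N4 is double on the left-hand side and triple on the right-hand side. The changed group is bonded directly to C3 on both sides. On the left-hand side, C3 is a ring atom bonded to N4. On the right-hand side, C3 is the substituted end of the diene, and C5 is its unsubstituted methylene end.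

The same structures, optimised at B3LYP-D3(BJ)/def2-SVP, are used for both kinds of energy, and the harmonic frequencies come from that level; right-hand side less left-hand side, taken between the separate, relaxed molecules of the two sides: that is either member's reaction energy; which member has the lower, that is the more negative, reaction energy is said only for differences above 1.0 kcal/mol; what is compared throughout is the reaction energy at B3LYP-D3(BJ)/def2-SVP in the gas phase; in the free energies the temperature is 298.15 K and each molecule is an ideal gas at 1 atm; where one molecule becomes two, vibration is traded for the free motion of a further molecule, and the entropy so gained puts the reaction energy in free energy below the electronic one.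

Taken in electronic energy, the reaction energy is -28.9 kcal/mol in the tert-butyl member's case and -33.0 kcal/mol in the methyl member's: the methyl member is lower in reaction energy by 4.1 kcal/mol.

For the reaction energy in free energy the calculation returns -44.4 kcal/mol for the tert-butyl member and -48.4 kcal/mol for the methyl member, so that the methyl member lies 4.0 kcal/mol lower.

Run the methyl member's reaction forwards and the tert-butyl member's backwards, on paper: the energy of that exchange is the methyl member's reaction energy less the tert-butyl member's.

The shifts from electronic energy to free energy are -15.5 kcal/mol (the tert-butyl member) and -15.4 kcal/mol (the methyl member); that takes the difference from -4.1 kcal/mol to -4.0 kcal/mol: a change of 0.1 kcal/mol.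

From 253 reactions of this class 315 pairs were formed and counted: a reaction energy shifts by 14.8 kcal/mol in the median, a difference by 0.4 kcal/mol (sizes only); eight in ten differences change by 0.8 kcal/mol at most; 240 pairs can be ranked in electronic energy, and in free energy the ranking is unchanged in 216, reversed in none and lost, as too close, in 24; this pair is part of that count.

In the case of one more pair from this class, the difference in electronic energy serves as the estimate in free energy, to within 0.8 kcal/mol eight times out of ten; the lower member stays the lower in 216 of 240 pairs that can be ranked; single reaction energies are shifted at least twice as much, 14.8 kcal/mol against 0.4 kcal/mol in the median; the accuracy of the harmonic treatment is not what these counts test.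

In this pair the difference changes by 0.1 kcal/mol, within the rule's 0.8 kcal/mol; and the methyl member keeps the lower reaction energy from electronic energy to free energy.

How often such an estimate holds was counted on some computed cases of the class; for further cases it may hold less often.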